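On seeing the structures, the forecaster thought of a transfer in which two things happen within one small ring. The reaction is `[NH2+]=[C-:3][N:4]=[C:8]=O.C=[CH2:1]>>C=[CH:1][C:8](=O)/[N:4]=[CH:3]/N`, and partner A is `[NH2+]=[C-:3][N:4]=[C:8]=O`, which bears C3, N4 and C8, and partner B is `C=[CH2:1]`, which bears C1 and H1. As drawn, C8-C1 forms, C3-H1 forms and C1-H1 breaks, and the reacting atoms C1, H1, C3, N4 and C8 make up a ring of five.

What did the forecaster make of the two reacting ends? The forecaster pictured C3 as a carbene-like carbon with a lone pair that should be eager to take up a hydrogen. It reasoned that C8 would act as the electrophilic end toward the alkene carbon.

How high should the climb be? The forecaster argued that the plain alkene offers no help in giving up its hydrogen, so that the transfer should cost something real. It reasoned that the charge-separated reactant would nevertheless make the climb easier than in an ordinary reaction of this type. The forecaster judged that the product should lie well below the reactants.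

Where on the path should the saddle point lie? The forecaster concluded that the transition state would be central. It expected the new bond to hydrogen to be still stretched there, and it expected the new carbon-carbon bond to be still long.

Now to the computed geometry, beginning with the hydrogen. The optimised saddle point has C3-H1 measuring 1.60 Å at the transition state, against C3-H1 measuring 1.10 Å at the product end of the path. The blind forecast of 1.45 Å for C3-H1 at the transition state came out 0.15 Å too short, which counts as a hit.

The bond that gives up this hydrogen comes next. In the calculation it appears as C1-H1 measuring 1.23 Å, where the starting complex has C1-H1 measuring 1.09 Å at the reactant end of the path.

What of the carbon-carbon contact? The same structure shows C8-C1 measuring 1.97 Å at the transition state, and the finished bond appears as C8-C1 measuring 1.49 Å at the product end of the path. On this distance, the blind forecast of 2.05 Å for C8-C1 at the transition state came out 0.08 Å too long, which counts as a hit.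

How far have the bonds come by their bond orders? A word on definitions is needed: bond orders are Wiberg bond orders in the IAO basis and charges are IAO charges, at B3LYP-D3(BJ)/def2-SVP. By that count C3-H1 stands at 32% of its change in bond order at the transition state, and C8-C1 stands at 40% of its change in bond order. For the breaking bond, C1-H1 stands at 34% of its change in bond order. On average the three forming and breaking bonds stand at 35% of their change in bond order. As to the place of the saddle point on the path, the blind forecast that the transition state would be central does not hold: this is an early transition state.

What remains is the energy. The convention is this: what follows is electronic energy at ωB97M-V/def2-TZVP on geometries from B3LYP-D3(BJ)/def2-SVP in the gas phase wherever nothing else is named, with each barrier counted from the complex of the two partners. The two ends of the path are separated by a reaction energy in electronic energy between the minima at the two ends of the path at ωB97M-V/def2-TZVP//B3LYP-D3(BJ)/def2-SVP in the gas phase that comes to -44.8 kcal/mol. The climb comes out as a barrier of 27.0 kcal/mol in electronic energy above the complex of the two partners at ωB97M-V/def2-TZVP//B3LYP-D3(BJ)/def2-SVP in the gas phase. The blind forecast of 22.0 kcal/mol for the barrier in electronic energy above the complex of the two partners at ωB97M-V/def2-TZVP//B3LYP-D3(BJ)/def2-SVP in the gas phase came out 5.0 kcal/mol too low.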